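In the reaction `C[N+:4](=[CH2:1])[N-:3]C(=O)C(F)(F)F.COC(=O)OC[C:8]#[CH:5]>>COC(=O)OC[C:8]1=[CH:5][N:3](C(=O)C(F)(F)F)[N:4](C)[CH2:1]1`, the formally negative N3 bears a trifluoroacetyl group, the formally positive N4 carries a methyl group and the methylene C1, and the alkyne has its hydrogen on C5 and a methylene linked to the carbonate group on C8. As drawn, from left to right, this step is a 1,3-dipolar cycloaddition of an azomethine imine to an alkyne. C1-C8 and N3-C5 form, C1-N4 drops to a single bond, and C8-C5 drops to a double bond. The drawn product has a five-membered ring.

From the structures one would expect the alkyne to be an essentially unactivated partner. The forecaster reasoned that the carbonate oxygen was too remote from the triple bond to act more than mildly by induction. It thought that the trifluoroacetyl group would lower the frontier orbitals of the azomethine imine, with the alkyne donating into them. The forecaster expected the same group to pull electron density from N3 and to dampen its nucleophilicity. The forecaster concluded that the barrier should not be very low. For the overall change, the forecaster reasoned that trading two pi bonds for two new single bonds should release energy. It expected the lost conjugation of the trifluoroacetyl group to pay back part of that gain.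

Unless something else is named, an energy here is an electronic energy at ωB97M-V/def2-TZVP on geometries from B3LYP-D3(BJ)/def2-SVP in the gas phase and a barrier is counted from the separated molecules. The calculation sets the height of this saddle point at a 10.2 kcal/mol barrier above the separated molecules, in electronic energy at ωB97M-V/def2-TZVP//B3LYP-D3(BJ)/def2-SVP in the gas phase. The blind forecast of 19.0 kcal/mol for the barrier in electronic energy above the separated molecules at ωB97M-V/def2-TZVP//B3LYP-D3(BJ)/def2-SVP in the gas phase was 8.8 kcal/mol too high.

The same saddle point carries further numbers in other kinds of energy. Next in the series comes an 11.5 kcal/mol barrier above the separated molecules, in electronic energy with zero-point energy at ωB97M-V/def2-TZVP//B3LYP-D3(BJ)/def2-SVP in the gas phase. Enthalpy brings an 11.0 kcal/mol barrier above the separated molecules, in enthalpy at ωB97M-V/def2-TZVP//B3LYP-D3(BJ)/def2-SVP in the gas phase. Free energy then brings a 25.2 kcal/mol barrier above the separated molecules, in free energy (harmonic, 1 atm) at ωB97M-V/def2-TZVP//B3LYP-D3(BJ)/def2-SVP in the gas phase. The treatment of low modes after Grimme gives each vibration an entropy between that of a harmonic oscillator and that of a free rotor, closer to the rotor the softer the vibration, while zero-point energy and enthalpy stay harmonic. This treatment yields a 26.0 kcal/mol barrier above the separated molecules, in free energy (low modes after Grimme, 1 atm) at ωB97M-V/def2-TZVP//B3LYP-D3(BJ)/def2-SVP in the gas phase. The other standard state gives a 23.3 kcal/mol barrier above the separated molecules, in free energy (harmonic, 1 M) at ωB97M-V/def2-TZVP//B3LYP-D3(BJ)/def2-SVP in the gas phase and a 24.1 kcal/mol barrier above the separated molecules, in free energy (low modes after Grimme, 1 M) at ωB97M-V/def2-TZVP//B3LYP-D3(BJ)/def2-SVP in the gas phase.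

The same geometries also serve other levels of theory. With the saddle point and the minima on both sides kept as optimised at B3LYP-D3(BJ)/def2-SVP, the barrier in electronic energy above the separated molecules in the gas phase comes to 3.4 kcal/mol at B3LYP-D3(BJ)/def2-SVP, 7.4 kcal/mol at PBE0-D3(BJ)/def2-TZVP, 9.7 kcal/mol at ωB97X-D/6-311+G(d,p) and 10.2 kcal/mol at ωB97M-V/def2-TZVP. Set against B3LYP-D3(BJ)/def2-SVP, PBE0-D3(BJ)/def2-TZVP//B3LYP-D3(BJ)/def2-SVP raises the barrier, counted from the separated molecules, by 4.0 kcal/mol; both barriers are in electronic energy in the gas phase. In the same comparison, set against B3LYP-D3(BJ)/def2-SVP, ωB97X-D/6-311+G(d,p)//B3LYP-D3(BJ)/def2-SVP raises the barrier, counted from the separated molecules, by 6.3 kcal/mol; both barriers are in electronic energy in the gas phase.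

Last come continuum models of two media. The barrier, counted from the separated molecules, rises by 6.1 kcal/mol on the way from the gas phase into a conductor-like polarizable continuum model of acetonitrile, at B3LYP-D3(BJ)/def2-SVP, in electronic energy, and the barrier, counted from the separated molecules, rises by 5.7 kcal/mol on the way from the gas phase into the SMD (solvation model based on density) continuum model of acetonitrile, at B3LYP-D3(BJ)/def2-SVP, in electronic energy. In the second medium, the barrier, counted from the separated molecules, rises by 3.3 kcal/mol on the way from the gas phase into a conductor-like polarizable continuum model of toluene, at B3LYP-D3(BJ)/def2-SVP, in electronic energy, and the barrier, counted from the separated molecules, rises by 2.9 kcal/mol on the way from the gas phase into the SMD (solvation model based on density) continuum model of toluene, at B3LYP-D3(BJ)/def2-SVP, in electronic energy.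

The step leads to `COC(=O)OCC1=CN(C(=O)C(F)(F)F)N(C)C1`. The path ends with a -55.3 kcal/mol reaction energy between the minima at the two ends of the path, in electronic energy at ωB97M-V/def2-TZVP//B3LYP-D3(BJ)/def2-SVP in the gas phase. The geometry's own level gives a -55.2 kcal/mol reaction energy between the minima at the two ends of the path, in electronic energy at B3LYP-D3(BJ)/def2-SVP in the gas phase. The two sides also have a -61.2 kcal/mol reaction energy between the separate, relaxed molecules of the two sides, in electronic energy at ωB97M-V/def2-TZVP//B3LYP-D3(BJ)/def2-SVP in the gas phase. The blind forecast of -46.0 kcal/mol for the reaction energy in electronic energy between the separate, relaxed molecules of the two sides at ωB97M-V/def2-TZVP//B3LYP-D3(BJ)/def2-SVP in the gas phase was 15.2 kcal/mol too high.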